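I start with the drawing: `O=C1CC[N+:4](=[CH2:8])[N-:5]1.C[C:2]#[C:1]C1OCCO1>>C[C:2]1=[C:1](C2OCCO2)[CH2:8][N:4]2CCC(=O)[N:5]21`. C8 is a methylene end, double-bonded to N4, and N4 carries the positive formal charge. N5, bonded to N4, carries the negative formal charge and sits next to a carbonyl carbon. N4 and N5 belong to one ring, closed by two methylene groups and that carbonyl group. On the other partner, C1 and C2 are the two alkyne carbons. C2 carries a methyl group. C1 carries a ring with two oxygen atoms, attached through the carbon between those oxygens.

The step drawn here, read from left to right, is a 1,3-dipolar cycloaddition of an azomethine imine to an alkyne.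

Now I read off the bonds. C8-C1 forms. N5-C2 forms. C8-N4 drops to a single bond. C1-C2 drops to a double bond. The new ring in the product has five atoms.

The saddle point and the minima on both sides were optimised at B3LYP-D3(BJ)/def2-SVP in gas phase. Every other level is a single point on those structures. I have three questions. How high is the barrier at the level of the geometry? What does each other level give? How far does each barrier lie from the one at the geometry's own level?

Unless something else is named, an energy here is an electronic energy at B3LYP-D3(BJ)/def2-SVP in the gas phase and a barrier is counted from the complex of the two partners.

I start at the geometry's own level, where the step has a barrier that comes to 15.0 kcal/mol in electronic energy above the complex of the two partners at B3LYP-D3(BJ)/def2-SVP in the gas phase. Now I take the single points, and the step shows a barrier that comes to 16.1 kcal/mol in electronic energy above the complex of the two partners at B3LYP/6-31G(d)//B3LYP-D3(BJ)/def2-SVP in the gas phase. Changing the basis set gives a barrier that comes to 17.4 kcal/mol in electronic energy above the complex of the two partners at B3LYP/def2-SVP//B3LYP-D3(BJ)/def2-SVP in the gas phase. With the dispersion term in place and the next basis set, I get a barrier that comes to 16.6 kcal/mol in electronic energy above the complex of the two partners at B3LYP-D3(BJ)/def2-TZVP//B3LYP-D3(BJ)/def2-SVP in the gas phase. The next name on my list brings a barrier that comes to 14.0 kcal/mol in electronic energy above the complex of the two partners at PBE0-D3(BJ)/def2-TZVP//B3LYP-D3(BJ)/def2-SVP in the gas phase. The remaining level carries a barrier that comes to 17.6 kcal/mol in electronic energy above the complex of the two partners at ωB97X-D/6-311+G(d,p)//B3LYP-D3(BJ)/def2-SVP in the gas phase.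

Now the two ends of the path. At the geometry's own level, the step has a -50.7 kcal/mol reaction energy in electronic energy between the minima at the two ends of the path at B3LYP-D3(BJ)/def2-SVP in the gas phase. The next two levels give a -47.7 kcal/mol reaction energy in electronic energy between the minima at the two ends of the path at B3LYP/6-31G(d)//B3LYP-D3(BJ)/def2-SVP in the gas phase and a -48.5 kcal/mol reaction energy in electronic energy between the minima at the two ends of the path at B3LYP/def2-SVP//B3LYP-D3(BJ)/def2-SVP in the gas phase. The step then shows a -43.4 kcal/mol reaction energy in electronic energy between the minima at the two ends of the path at B3LYP-D3(BJ)/def2-TZVP//B3LYP-D3(BJ)/def2-SVP in the gas phase. I note a -54.3 kcal/mol reaction energy in electronic energy between the minima at the two ends of the path at PBE0-D3(BJ)/def2-TZVP//B3LYP-D3(BJ)/def2-SVP in the gas phase. I close this list with a -51.7 kcal/mol reaction energy in electronic energy between the minima at the two ends of the path at ωB97X-D/6-311+G(d,p)//B3LYP-D3(BJ)/def2-SVP in the gas phase.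

Back to the barrier, and to the distance of each level from the geometry's own. I take the levels in the same order.

In electronic energy in the gas phase, the change from B3LYP-D3(BJ)/def2-SVP to B3LYP/6-31G(d)//B3LYP-D3(BJ)/def2-SVP raises the barrier, counted from the complex of the two partners, by 1.1 kcal/mol.

The dispersion term has a number of its own: at B3LYP-D3(BJ)/def2-SVP, in electronic energy, the D3(BJ) dispersion term lowers the barrier, counted from the complex of the two partners, by 2.4 kcal/mol.

Then the next basis set: in electronic energy in the gas phase, the change from B3LYP-D3(BJ)/def2-SVP to B3LYP-D3(BJ)/def2-TZVP//B3LYP-D3(BJ)/def2-SVP raises the barrier, counted from the complex of the two partners, by 1.6 kcal/mol.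

One level remains: in electronic energy in the gas phase, the change from B3LYP-D3(BJ)/def2-SVP to ωB97X-D/6-311+G(d,p)//B3LYP-D3(BJ)/def2-SVP raises the barrier, counted from the complex of the two partners, by 2.6 kcal/mol.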